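Here is today's case, as drawn: `[CH3:9][OH:4].CC(=O)N(C)C(C)(C)[CH:1]=[O:3]>>[CH2:9]=[O:4].CC(=O)N(C)C(C)(C)[CH2:1][OH:3]`. The step drawn here, read from left to right, is an uncatalysed transfer of two hydrogens from an alcohol to a carbonyl group.

Which bonds have to be made and broken? H9-C1 and H4-O3 form, while H9-C9 and O4-H4 break. Each hydrogen changes partner between like atoms: carbon to carbon for H9, oxygen to oxygen for H4. What are the two molecules? The alcohol is methanol, where C9 carries three hydrogens, H9 among them, and O4 carries H4. Its partner is an aldehyde, with C1 as the carbonyl carbon, O3 as the carbonyl oxygen and one hydrogen on C1. What becomes of them? C9-O4 rises to a double bond, and you have formaldehyde, with two hydrogens on C9. C1-O3 drops to a single bond, and you have an alcohol, with two hydrogens on C1. And what stands next to C1? You find a carbon bearing two methyl groups and an amide nitrogen. That nitrogen also bears a methyl group and an acetyl group.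

Nothing was optimised in a solvent model: the gas-phase geometries are kept, and the energy in such a model is computed on them as they are; the level is B3LYP-D3(BJ)/def2-SVP throughout, and the kind of energy is electronic; the zero of every barrier is the separated molecules. For this step a barrier of 22.9 kcal/mol in the gas phase stands beside one of 25.6 kcal/mol in a conductor-like polarizable continuum model of toluene, a shift of +2.7 kcal/mol with the change of medium. With 249 steps of this class counted, this change of medium moves the barrier by +1.4 kcal/mol in the median; +1.0 kcal/mol to +1.7 kcal/mol covers eight of ten steps; this step belongs to those counted and lies above that span. As for a further step of this class, the barrier in the gas phase plus 1.4 kcal/mol serves as the estimate of the one in the conductor-like model of toluene, the margin being 0.4 kcal/mol, the farthest that the span runs from its median; the margin takes up the spread of the shift: how near a continuum model comes to a real solvent is another matter. This step's barrier by the rule is 22.9 kcal/mol plus 1.4 kcal/mol, which is 24.3 kcal/mol; the barrier computed in the conductor-like model of toluene is 25.6 kcal/mol, and that leaves 1.3 kcal/mol, outside the margin; without the 1.4 kcal/mol of the rule the gap is 2.7 kcal/mol. With the geometries unchanged, a better level, ωB97M-V/def2-TZVP, gives this step a gas-phase barrier of 31.7 kcal/mol.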